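What does this step do to its atoms, and how far can I rely on its barrier from one kind of calculation when I meet a next step of its class?

Let us take it slowly and begin with the groups drawn on and next to the reacting atoms, in this reaction: `C[C:7](=[CH2:6])[C:2](F)=[CH2:5].FC(F)(F)[CH:3]=[O:1]>>C[C:7]1=[C:2](F)[CH2:5][C@H:3](C(F)(F)F)[O:1][CH2:6]1`. As drawn, from left to right, this step is a hetero-Diels-Alder reaction of a diene with a heterodienophile.

Look at the diene, `C[C:7](=[CH2:6])[C:2](F)=[CH2:5]`. Its two ends are the methylene ends C5 and C6, and each of them carries two hydrogens and no other group. The substituents stand one atom in: a fluorine atom on C2, next to C5, and a methyl group on C7, next to C6. A single bond joins C2 and C7 as drawn. The partner, `FC(F)(F)[CH:3]=[O:1]`, is trifluoroacetaldehyde. Its carbon, C3, bears one hydrogen and the trifluoromethyl group and is doubly bonded to the oxygen O1, which carries nothing else.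

Now the bonds, one by one. Two bonds form: C5-C3 forms between a methylene end and the carbonyl carbon, and C6-O1 forms between the remaining methylene end and the oxygen. C5-C2 drops to a single bond, C7-C6 drops to a single bond, and C3-O1 drops to a single bond, while C2-C7 rises to a double bond. At the saddle point the reacting atoms form a ring of six atoms, and the shape is endo.

What is new in the product, `C[C:7]1=[C:2](F)[CH2:5][C@H:3](C(F)(F)F)[O:1][CH2:6]1`, is a six-membered ring closed through O1. The fluorine atom and the methyl group now stand on its double bond, and C3 is a stereocentre.

Electronic energies in the gas phase, barriers from the separated molecules; both levels on geometries from B3LYP-D3(BJ)/def2-SVP. Between M06-2X/def2-TZVP and ωB97M-V/def2-TZVP this step's barrier moves by -0.4 kcal/mol: from 16.1 kcal/mol to 15.7 kcal/mol. For that change the class's median is -0.2 kcal/mol over 638 steps computed alike; eight of ten lie between -1.2 kcal/mol and +0.8 kcal/mol; this step lies inside that span. A small median move, -0.2 kcal/mol: on a next step of this class computed alike allow for 1.0 kcal/mol around the barrier at M06-2X/def2-TZVP with the median added: so near the sum came to the barrier at ωB97M-V/def2-TZVP in eight of ten or more of these steps. This step's own sum, 15.9 kcal/mol, misses its barrier at ωB97M-V/def2-TZVP by 0.2 kcal/mol: within the allowance.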